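`N[CH:8]1[C:2](=O)[O:5][CH2:7]1`

Which of the bonds C8-C2, C7-O5, C8-C7 and C2-O5 have to be broken and which have to become double bonds in `N[CH:8]1[C:2](=O)[O:5][CH2:7]1>>N[CH:8]=[CH2:7].O=[C:2]=[O:5]`, and by how much is the barrier of this step corrected? A class here gathers steps in which the same bonds change; in this step a carbon-carbon bond breaks, a carbon-oxygen bond breaks, a carbon-carbon single bond becomes a double bond and a carbon-oxygen single bond becomes a double bond; its fellow members are steps that start from one molecule, from two public data sets, recomputed here. The class takes in which changing bonds share an atom and leaves out all else in a structure; in size the members go up to 9 non-hydrogen atoms. The reactant `N[CH:8]1[CH2:7][O:5][C:2]1=O` is a lactone with a four-membered ring of C8, C2, O5 and C7. C8 bears the amino group and one hydrogen, C2 is the carbonyl carbon with its exocyclic oxygen, O5 is the ring oxygen, and C7 is a methylene carbon. Every bond of that ring changes in this step. C8-C2 breaks, and this parts the carbonyl carbon from the carbon with the amino group. C7-O5 breaks, and this parts the ring oxygen from the methylene carbon. These two bonds lie opposite each other in the ring, and their loss leaves two molecules. C8-C7 rises to a double bond in the product `[CH2:7]=[CH:8]N`, an enamine in which C8 bears the amino group and one hydrogen and C7 bears two hydrogens. C2-O5 rises to a double bond in the product `O=[C:2]=[O:5]`, carbon dioxide, in which C2 bears two oxygens, each by a double bond. In this class one molecule passes through the saddle point; level, geometries and harmonic frequencies: B3LYP-D3(BJ)/def2-SVP; an ideal gas, 298.15 K, 1 atm; barriers count from the minimum at the reactant end of the path. To the electronic barrier are added the changes in zero-point energy and thermal enthalpy and the entropy term, which is minus the temperature times the change in entropy. A correction of -3.2 kcal/mol leads from this step's barrier of 41.1 kcal/mol in electronic energy to 37.9 kcal/mol in free energy. One molecule keeps its translation and nearly all its rotation: the entropy term alone comes to -0.7 kcal/mol. Four in five of 90 counted steps of the class show a correction from -4.6 kcal/mol to -2.7 kcal/mol, median -3.5 kcal/mol; this step's correction lies inside that range. With 3.5 kcal/mol taken off, the electronic barrier met the barrier in free energy within 1.1 kcal/mol in at least four of five counted steps; the same serves for a further step of the class. 41.1 kcal/mol less 3.5 kcal/mol leaves 37.6 kcal/mol; computed: 37.9 kcal/mol; the gap, 0.3 kcal/mol, lies inside the margin.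

How often such an estimate holds was counted on some computed cases of the class; for further cases it may hold less often.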